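`C/[N+:8]([O-:3])=[CH:5]/c1ccc(Cl)cc1.Br[C:4]#[CH:2]`

How do the atoms of this ring get joined, and how high does the path climb on the way?

Start with the ring in which the bonds change: it has five atoms, C5, N8 and O3 from one partner and C2 and C4 from the other. Here is the reaction as drawn: `C/[N+:8]([O-:3])=[CH:5]/c1ccc(Cl)cc1.Br[C:4]#[CH:2]>>C[N:8]1[O:3][C:4](Br)=[CH:2][C@@H:5]1c1ccc(Cl)cc1`. As drawn, from left to right, this step is a 1,3-dipolar cycloaddition of a nitrone to an alkyne.

Read the left side atom by atom. N8 carries the methyl group and a formal positive charge, and it is double-bonded to C5. O3 is bonded to N8 and carries a formal negative charge. C5 bears one hydrogen and the chlorophenyl group. In the alkyne, C4 bears the bromine, C2 bears a hydrogen, and a triple bond joins the two.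

Now the right side. Two bonds form: C5-C2 and O3-C4. So the end of the alkyne with the hydrogen is joined to the carbon bearing the chlorophenyl group, and the end with the bromine is joined to oxygen. C5-N8 drops to a single bond. C2-C4 is drawn triple on the left and double on the right. N8 and O3 carry no formal charge in the product as drawn, and C5 is a ring carbon with four single bonds. Every atom of both partners stays in the one product.

Two conventions apply to everything computed here. The level is B3LYP-D3(BJ)/def2-SVP in the gas phase, the energies are given in electronic energy and a barrier is counted from the complex of the two partners, unless something else is named. In addition, by bond order is meant the Wiberg bond order in the IAO basis, by charge the IAO charge.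

To follow the path, keep your eye on the pairs C5 with C2 and O3 with C4. 2% of the way along the stretch of the path in which the bonds change, the electronic energy at B3LYP-D3(BJ)/def2-SVP in the gas phase lies 7.0 kcal/mol above the complex of the two partners; C5-C2 measures 2.65 Å (bond order 0.05), O3-C4 measures 2.49 Å (0.06).

Where does the transition state lie? The transition state comes at 39% of the stretch of the path in which the bonds change. How high is the barrier there? The step has a 15.8 kcal/mol barrier above the complex of the two partners, in electronic energy at B3LYP-D3(BJ)/def2-SVP in the gas phase. Next to it stands an 18.2 kcal/mol barrier above the complex of the two partners, in electronic energy at ωB97M-V/def2-TZVP//B3LYP-D3(BJ)/def2-SVP in the gas phase.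

Is the transition state early or late? Early or late is judged here by the bond orders: on average the two forming bonds have come 30% of their way at the transition state (early under 40%, late over 60%), which makes it early; the place on the way, in per cent of the stretch, is a second measure. The path has a single stage.

The atoms C5, C2, O3 and C4 are the ones to look at once more. 49% of the way along the stretch of the path in which the bonds change, the electronic energy at B3LYP-D3(BJ)/def2-SVP in the gas phase lies 14.4 kcal/mol above the complex of the two partners; C5-C2 measures 2.15 Å (bond order 0.43), O3-C4 measures 1.97 Å (0.44). The point at 49% of that stretch is not the path's end: its energy stands 56.1 kcal/mol above the minimum at the product end of the path. For the whole step, the calculation gives a reaction energy that comes to -41.7 kcal/mol between the minima at the two ends of the path, in electronic energy at B3LYP-D3(BJ)/def2-SVP in the gas phase.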